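The hydroxymethyl member: `CCC(=O)[N-:8][N+:9](C)=[CH2:2].OC[C:3]#[CH:1]>>CCC(=O)[N:8]1[N:9](C)[CH2:2][C:3](CO)=[CH:1]1`. The methyl member: `CCC(=O)[N-:8][N+:9](C)=[CH2:2].C[C:3]#[CH:1]>>CCC(=O)[N:8]1[N:9](C)[CH2:2][C:3](C)=[CH:1]1`.

Each of the two reactions drawn here, read from left to right, is a 1,3-dipolar cycloaddition of an azomethine imine to an alkyne.

Same in both: the azomethine imine, which is one and the same molecule in the two reactions. Its reacting atoms are C2, N9 and N8, in a row. C2 is a methylene carbon double-bonded to N9. N9 carries a methyl group and the formal plus charge. N8 carries the formal minus charge and a propanoyl group.

The partner in each case is a terminal alkyne, with C1 as the terminal carbon and C3 as the inner one.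

Two bonds form in each reaction: C2-C3 and N8-C1. Nothing breaks outright. C2-N9 drops to a single bond, and C3-C1 is drawn as a double bond in the product.

The one thing changed is the group on C3: hydroxymethyl in the hydroxymethyl member, methyl in the methyl member. C3 gains a bond in the reaction, so this group sits directly on a reacting atom.

Each product is a neutral five-membered ring with two neighbouring nitrogens. Going round it: N8, N9, C2, C3, C1. The propanoyl group stays on N8, the methyl group stays on N9, and the changed group stays on C3.

Each structure is optimised at B3LYP-D3(BJ)/def2-SVP, and the harmonic frequencies are computed on it at the same level; the level B3LYP-D3(BJ)/def2-SVP and the gas phase apply to every barrier here; at 1.0 kcal/mol or less a gap counts as too close to call; the two barriers have the same kind of zero: the separated molecules; zero-point-corrected means that the zero-point energy of the harmonic vibrations is added to the electronic energy.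

In electronic energy the barrier is 7.7 kcal/mol for the hydroxymethyl member and 10.4 kcal/mol for the methyl member; the hydroxymethyl member's is the lower by 2.7 kcal/mol.

In the zero-point-corrected energy, the hydroxymethyl member has a barrier of 8.8 kcal/mol and the methyl member one of 11.6 kcal/mol; the hydroxymethyl member's is the lower by 2.8 kcal/mol.

Going from electronic energy to the zero-point-corrected energy, the barrier of the hydroxymethyl member moves by +1.1 kcal/mol, that of the methyl member by +1.2 kcal/mol; taken as the methyl member's barrier less the hydroxymethyl member's, the gap is +2.7 kcal/mol in electronic energy and +2.8 kcal/mol in the zero-point-corrected energy, a move of 0.1 kcal/mol.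

With 147 pairs of 168 reactions of this class counted, the same change of the kind of energy moves a barrier by 1.0 kcal/mol in the median and a pair's gap by 0.2 kcal/mol, sizes without sign; eight of ten gaps move by 0.3 kcal/mol or less; 103 of the pairs have a gap that is called in electronic energy: in the zero-point-corrected energy the order is kept in 101 of these, turned round in none and too close to call in 2; this pair is among those counted.

Should a further pair of this class come up, carry the gap over from electronic energy to the zero-point-corrected energy unchanged and allow 0.3 kcal/mol, which covers eight cases of ten; a barrier by itself moves by 1.0 kcal/mol in the median, at least twice as far as a gap (0.2 kcal/mol); how true the harmonic treatment is lies outside these numbers.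

For this pair the gap's move is 0.1 kcal/mol: within the 0.3 kcal/mol that covers eight cases of ten; and the order stands: the lower barrier is the hydroxymethyl member's in electronic energy and in the zero-point-corrected energy.

How often such an estimate holds was counted on some computed cases of the class; for further cases it may hold less often.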